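Notes to self on `[H]/N=[C:9](\N[C:3](C)=[O:8])[CH:2]=O>>[H]/N=[C:9]1\N[C@:3]1(C)[O:8][CH:2]=O`. Reading the reactant `[H]/N=[C:9](/[CH:2]=O)N[C:3](C)=[O:8]` as drawn: C9 is the imine carbon, with the imine nitrogen double-bonded to it, an N-H nitrogen on one side and the formyl carbon C2 on the other. That N-H nitrogen is also bonded to C3, the acetyl carbon, which carries a methyl group and the carbonyl oxygen O8. So C9 and C3 are both attached to one nitrogen, and a bond between them gives a three-membered ring.

In the product `[H]/N=[C:9]1\N[C@:3]1(C)[O:8][CH:2]=O` that ring is there. The bookkeeping between the two drawings is as follows. C3-C9 forms. C2-O8 forms, which turns the formyl group into a formate ester on O8. C9-C2 breaks. C3-O8 drops to a single bond. The four reacting atoms C9, C3, O8 and C2 make a four-membered ring at the transition state, and the formyl group sits on carbon in the reactant and on oxygen in the product.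

What would one guess from the drawings alone? The forecaster reasoned, mistakenly, that the imine nitrogen lone pair pushes through C9 and makes it a nucleophile toward C3 (the carbon is in fact the electrophilic end of an imine). It reasoned that O8 picks up charge only as C3 pyramidalises, so that the bond from O8 to C2 should be the less developed of the two forming bonds. The forecaster expected C3-C9 to be the tighter contact at the transition state and C2-O8 the longer one. For the barrier, the forecaster argued that a small ring is being built, that a stable amide carbonyl is given up, and that several partial bonds would have to be held in a puckered arrangement.

Now the geometry of the saddle point. The calculation gives lengths of 1.78 Å for C3-C9 and 1.76 Å for C2-O8 and 2.07 Å for C9-C2 at the transition state. On the ring-closing contact, the forecast of 1.85 Å for C3-C9 came out 0.07 Å too long, which counts as a hit. On the contact to oxygen, the forecast of 2.05 Å for C2-O8 came out 0.29 Å too long.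

How far has each bond come? A note on definitions: the charges are IAO charges and the bond orders are of Wiberg's kind, in the IAO basis, at B3LYP-D3(BJ)/def2-SVP on the data set's geometries. For the two forming bonds, the bond order of C3-C9 at the transition state, 0.44, and that of C2-O8, 0.44, are about the same. In shares of the change, C3-C9 stands at 47% of its change in bond order at the transition state, and C2-O8 stands at 39% of its change in bond order. For the breaking bond, C9-C2 stands at 66% of its change in bond order, and C9-C2 is further along than C2-O8 at the transition state. The carbonyl is also affected: the calculation gives C3-O8 with a bond order of 1.22 at the transition state. On the two forming bonds against each other: the blind forecast that C3-C9 would be further along than C2-O8 at the transition state has the numbers leaning in its favour: the shares of the change put C3-C9 ahead, though it does not lead by enough on every measure for a firm call. For the overall position, the three forming and breaking bonds have made 51% of their change in bond order on average at the transition state, and the transition state is central. The calculation also gives a synchronicity of 0.85 at the transition state.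

Where does the charge sit in the four-membered ring? The calculation gives O8 with a charge of -0.47 e at the transition state and C3 with a charge of 0.44 e, alongside C2 with a charge of 0.34 e.

Then the energies. Conventions for these notes: the level is B3LYP-D3/TZVP in the gas phase and the energies are given in electronic energy, unless something else is named; a barrier is counted from the reactant as the data set optimised it on its own. The energies are the RGD1 data set's own, at B3LYP-D3/TZVP; the set assigned the saddle point to this reaction with a trained classifier and reports no path followed from it at a DFT level; bond orders and charges are ours, at B3LYP-D3(BJ)/def2-SVP on the data set's geometries. The climb comes out as a barrier of 98.1 kcal/mol in electronic energy at B3LYP-D3/TZVP in the gas phase (above the reactant as the data set optimised it on its own). Against that number, the blind forecast of 55.0 kcal/mol for the barrier in electronic energy at B3LYP-D3/TZVP in the gas phase (above the reactant as the data set optimised it on its own) came out 43.1 kcal/mol too low. Comparing the two sides, the calculation gives a reaction energy of 42.2 kcal/mol in electronic energy at B3LYP-D3/TZVP in the gas phase (between the molecules of the two sides, each as the data set optimised it on its own). For the way back from the ring, the calculation gives a 55.9 kcal/mol reverse barrier in electronic energy at B3LYP-D3/TZVP in the gas phase (above the product as the data set optimised it on its own).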